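The nitrone `C/[N+:9]([O-:5])=[CH:7]/c1ccc(F)cc1` carries a methyl group and the oxygen O5 on N9, and a fluorophenyl group and a hydrogen on C7. The alkyne `CS[C:4]#[C:8]C` has two unlike ends: C4 bears the methylthio group and C8 bears a methyl group. The nitrone offers O5 and C7 as its two ends, joined through N9, and these can meet the two alkyne carbons in two ways. On the methylthio-bearing carbon at carbon path, C7-C4 and O5-C8 form, giving `CS[C:4]1=[C:8](C)[O:5][N:9](C)[C@@H:7]1c1ccc(F)cc1`. On the methylthio-bearing carbon at oxygen path, C7-C8 and O5-C4 form, giving `CS[C:4]1=[C:8](C)[C@@H:7](c2ccc(F)cc2)[N:9](C)[O:5]1`. Both products are five-membered rings built from O5, N9, C7 and the two alkyne carbons. In both, C7-N9 drops to a single bond, and the triple bond of the alkyne is drawn as a double bond. The two rings differ in what stands beside what. With C7-C4 in the ring, the methylthio group stands next to the aryl-bearing carbon and the methyl group stands next to O5; with C7-C8 in the ring, these two groups trade places.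

Which alkyne carbon does O5 reach? The forecaster reasoned that O5 would act as the nucleophilic end of the nitrone and C7 as its electrophilic end. The forecaster reasoned that the sulfur lone pair would push electron density onto C8, and it thought that C4 would then be the carbon most ready to accept the oxygen. The forecaster reasoned that the natural electronic match would be O5 to C4 and C7 to C8. The forecaster argued that bonding C4 to C7 would bring the methylthio and aryl groups onto adjacent ring atoms, and it thought that this would count against that path. The forecaster reasoned that in the other path only the methyl group on C8 would stand beside the aryl-bearing carbon. The forecaster expected that the methylthio-bearing carbon at oxygen path would have the lower barrier. The forecaster judged that a sulfur donor would polarise the triple bond only moderately, and it expected that the gap between the two barriers would be clear but not large.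

Unless something else is named, barriers are counted from the separated molecules and given in electronic energy, in the gas phase, at ωB97M-V/def2-TZVP//B3LYP-D3(BJ)/def2-SVP. The blind forecast that the methylthio-bearing carbon at oxygen path would have the lower barrier does not hold: the barrier in electronic energy above the separated molecules at ωB97M-V/def2-TZVP//B3LYP-D3(BJ)/def2-SVP in the gas phase on the methylthio-bearing carbon at carbon path, 12.8 kcal/mol, is lower than that on the methylthio-bearing carbon at oxygen path, 15.9 kcal/mol. As to the size of the gap, the blind forecast of 2.5 kcal/mol for the gap by which the methylthio-bearing carbon at oxygen path would lie below the other, both barriers taken in electronic energy above the separated molecules at ωB97M-V/def2-TZVP//B3LYP-D3(BJ)/def2-SVP in the gas phase, came out 5.6 kcal/mol too large. Between the two transition states, the barrier in electronic energy above the separated molecules at ωB97M-V/def2-TZVP//B3LYP-D3(BJ)/def2-SVP in the gas phase of the methylthio-bearing carbon at oxygen path lies 3.1 kcal/mol above that of the methylthio-bearing carbon at carbon path. The methylthio-bearing carbon at carbon path is favoured over the methylthio-bearing carbon at oxygen path, of the paths computed.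

What do the two transition states look like? Each path reaches a transition state in which the reacting atoms form a ring of five atoms. By bond order is meant the Wiberg bond order in the IAO basis, at B3LYP-D3(BJ)/def2-SVP. For the new bonds C7-C4 and O5-C8, C7-C4 has made 31% of its change in bond order at the transition state of the methylthio-bearing carbon at carbon path, and O5-C8 has made 32% of its change in bond order. For the new bonds C7-C8 and O5-C4, C7-C8 has made 37% of its change in bond order at the transition state of the methylthio-bearing carbon at oxygen path, and O5-C4 has made 27% of its change in bond order. Set side by side, the mean share of their change in bond order that the two forming bonds have made at the transition state of the methylthio-bearing carbon at carbon path, 32%, and that at the transition state of the methylthio-bearing carbon at oxygen path, 32%, are about the same. The balance between the two new bonds is the next question: the synchronicity at the transition state of the methylthio-bearing carbon at oxygen path, 0.84, is smaller than that at the transition state of the methylthio-bearing carbon at carbon path, 0.99. As to the place on the path, the transition state is early in both paths.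

Beyond the transition states stand the two ring products, and for these the reaction energy in electronic energy between the separate, relaxed molecules of the two sides at ωB97M-V/def2-TZVP//B3LYP-D3(BJ)/def2-SVP in the gas phase on the methylthio-bearing carbon at oxygen path, -46.2 kcal/mol, is higher than that on the methylthio-bearing carbon at carbon path, -50.3 kcal/mol. A last comparison returns to the barriers: the barrier in electronic energy above the separated molecules at B3LYP-D3(BJ)/def2-SVP in the gas phase on the methylthio-bearing carbon at carbon path, 8.6 kcal/mol, is lower than that on the methylthio-bearing carbon at oxygen path, 10.4 kcal/mol.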